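In `CC[S:5][O:7][CH2:6][C:3]#[CH:2]>>CC[S@@:5]([CH:2]=[C:3]=[CH2:6])=[O:7]` there is one bond to make, C2-S5, and one bond to break, C6-O7. The step drawn here, read from left to right, is a [2,3]-sigmatropic rearrangement of a propargylic sulfenate to an allenyl sulfoxide. The reactant `[CH:2]#[C:3][CH2:6][O:7][S:5]CC` is an open chain with no ring and no formal charge. An ethyl group sits on S5, and S5 has one other single bond, to O7. O7 is singly bonded to the methylene carbon C6, and C6 is joined to C3. C3 is triply bonded to the terminal carbon C2, which carries one hydrogen. Three atoms of the chain stand between S5 and C2: O7, C6 and C3. The new bond joins the two ends of that stretch, and the bond that breaks lies in the middle of it. In the same step three other bonds change order. C3-C6 rises to a double bond. O7-S5 rises to a double bond. C2-C3, a triple bond in the reactant, is a double bond in the product. At the saddle point the reacting atoms form a ring of five atoms: S5, O7, C6, C3 and C2. No bond of the ethyl group changes, and the hydrogens stay on their carbons: two on C6, one on C2, none on C3. No atom is gained or lost between the two structures: they are isomers. The product `[CH2:6]=[C:3]=[CH:2][S@@:5](=[O:7])CC` is again an open chain with no formal charge. What is new in it is an allene unit bound to S5 through C2, and a sulfur that bears the ethyl group, that unit and a doubly bonded O7. O7 now has no bond to carbon, and S5 is drawn as a stereocentre of one fixed handedness. Electronic energies in the gas phase, barriers from the reactant at its lowest located minimum; both levels on geometries from B3LYP-D3(BJ)/def2-SVP. From B3LYP-D3(BJ)/def2-SVP to ωB97M-V/def2-TZVP this step's barrier goes from 22.6 kcal/mol to 23.3 kcal/mol: by +0.7 kcal/mol. Over 65 steps of the class, computed alike, that change has a median of +1.4 kcal/mol; its middle eight tenths run from 0.0 kcal/mol to +2.8 kcal/mol: this step lies inside that span. What to allow for on a next step of this class computed alike: 1.4 kcal/mol around the barrier at B3LYP-D3(BJ)/def2-SVP with the class's median added, as in eight of ten or more of these steps. This step's own sum, 24.0 kcal/mol, misses its barrier at ωB97M-V/def2-TZVP by 0.7 kcal/mol: within the allowance; without the median added the miss is 0.7 kcal/mol; this step is itself among the 65 steps counted.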